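In `C[c:8]1[n:5][n:4][cH:10][n:2][n:1]1.C[Se][CH:11]=[CH2:9]>>C[Se][C@H:11]1[C@H:10]2[N:4]=[N:5][C@:8](C)([N:1]=[N:2]2)[CH2:9]1` two bonds have to be made, C8-C9 and C10-C11, and seven other bonds keep their atoms joined and change their order. The step drawn here, read from left to right, is a Diels-Alder reaction of an azine with an alkene. The azine `C[c:8]1[n:5][n:4][cH:10][n:2][n:1]1` is a tetrazine, a six-membered ring of four nitrogen atoms and two carbon atoms, and its ring runs C8, N5, N4, C10, N2, N1. C8 carries a methyl group and C10 carries a hydrogen atom, so the two ring carbons stand opposite one another, each with two nitrogen neighbours. The nitrogen pairs N5 and N4 on one side and N1 and N2 on the other link these two carbons. The alkene `[CH2:9]=[CH:11][Se]C` is a methyl vinyl selenide. Its double bond C9-C11 has a methylene end at C9, while C11 bears one hydrogen atom and a selenium atom that carries a methyl group. Every species is drawn without formal charge. The methylene end C9 bonds to the methyl-bearing C8, so C8-C9 forms, and the selenium-bearing C11 bonds to C10, so C10-C11 forms. C9-C11 drops to a single bond. In the azine ring, C8-N1, C8-N5, N2-C10 and N4-C10 each drop to a single bond, while N1-N2 and N5-N4 each rise to a double bond. The selenium atom keeps its two bonds, to C11 and to its methyl group, and the methyl group stays on C8. The product `C[Se][C@@H:11]1[CH2:9][C@:8]2(C)[N:5]=[N:4][C@H:10]1[N:2]=[N:1]2` is bicyclic: C8 and C10 are now bridgeheads, joined by three bridges of two atoms each, namely two nitrogen-nitrogen double bonds and the new saturated two-carbon link C9-C11. Both barriers count from the separated molecules, at B3LYP-D3(BJ)/def2-SVP, with geometries and harmonic frequencies of that level, as ideal gases at 298.15 K and 1 atm each; in this class two molecules meet at the saddle point. A Gibbs free energy of activation adds to the electronic barrier the changes in zero-point energy, thermal enthalpy and, times minus the temperature, entropy. A correction of +16.6 kcal/mol leads from 9.8 kcal/mol in electronic energy to 26.4 kcal/mol in free energy. Two molecules become one unit at the saddle point, so free motion turns into vibration: the entropy term alone comes to +15.7 kcal/mol. 223 reactions counted for the class: a median correction of +16.0 kcal/mol, four in five between +15.1 kcal/mol and +17.0 kcal/mol; here it lies inside that range. Among these reactions a correction of +16.0 kcal/mol brought the electronic barrier to the one in free energy, within a margin of 1.0 kcal/mol, in at least four cases in five. This reaction's own sum, 25.8 kcal/mol, misses the computed 26.4 kcal/mol by 0.6 kcal/mol: inside the margin.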